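Which bonds have to be made and broken in `CO[C:7]1=[C:3](C(F)(F)F)[CH2:8][C:4](=O)[O:2][CH2:6]1>>CO[C:7]([C:3](C(F)(F)F)=[CH2:8])=[CH2:6].O=[C:4]=[O:2]`, and how high is the barrier to that change?

As drawn, from left to right, this step is a retro-hetero-Diels-Alder loss of carbon dioxide from a 3,6-dihydro-2-pyranone to a diene.

Two bonds break, C8-C4 and C6-O2, and no two atoms that stand apart in the reactant become bonded. The four remaining changes are changes of bond order on bonds that are already there.

Now read the reactant, `CO[C:7]1=[C:3](C(F)(F)F)[CH2:8][C:4](=O)[O:2][CH2:6]1`, around its ring. The six-membered ring runs from C7 to C3, on to C8, C4 and O2, then through C6 and back to C7. C7 and C3 share the one carbon-carbon double bond of the ring. C7 carries a methoxy group, and C3 carries a trifluoromethyl group; neither group has a bond on the list of changes. C8 is a methylene carbon between C3 and C4. C4 is the carbonyl carbon of the ester group in the ring: it holds an oxygen outside the ring by a double bond and holds O2 by a single bond. C6 is a second methylene carbon, lying between O2 and C7.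

Breaking C8-C4 and C6-O2 cuts the ring at two places and leaves two fragments. In the same step, C8-C3 rises to a double bond, C7-C6 rises to a double bond, O2-C4 rises to a double bond, and C3-C7 drops to a single bond. The four carbons C8, C3, C7 and C6 make up the chain of the diene `[CH2:6]=[C:7](OC)[C:3](=[CH2:8])C(F)(F)F`, with C8 and C6 now methylene ends. C4 leaves in `O=C=O`, bearing two doubly bonded oxygens.

Electronic energies in the gas phase, barriers from the reactant at its lowest located minimum; both levels on geometries from B3LYP-D3(BJ)/def2-SVP. From B3LYP/def2-SVP to B3LYP-D3(BJ)/def2-SVP this step's barrier goes from 44.0 kcal/mol to 43.0 kcal/mol: by -1.0 kcal/mol. Its class, 476 steps computed alike, has a median of -1.0 kcal/mol for that change, with eight of ten from -1.7 kcal/mol to -0.1 kcal/mol: this step lies inside that span. In eight of ten or more of these steps the class's median, added to the barrier at B3LYP/def2-SVP, gave the barrier at B3LYP-D3(BJ)/def2-SVP to within 0.9 kcal/mol: on a next step of the class computed alike allow for that much. For this step the sum is 43.0 kcal/mol and the barrier at B3LYP-D3(BJ)/def2-SVP 43.0 kcal/mol: 0.0 kcal/mol apart, within the allowance.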